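`FC(F)(F)[C:8](=[CH2:1])/[C:2](C(F)(F)F)=[CH:7]\[CH3:9]`

H9-C1 is the bond to form and H9-C9 the bond to break, in `FC(F)(F)[C:8](=[CH2:1])/[C:2](C(F)(F)F)=[CH:7]\[CH3:9]>>FC(F)(F)/[C:8]([CH3:1])=[C:2](\C(F)(F)F)[CH:7]=[CH2:9]`. The hydrogen H9 leaves the methyl carbon C9 and arrives at the methylene end C1.

What happens to the carbon chain between those two ends? Read along it: C9, C7, C2, C8, C1. C9-C7 rises to a double bond, C7-C2 drops to a single bond, C2-C8 rises to a double bond and C8-C1 drops to a single bond. C2 and C8 each carry a trifluoromethyl group on both sides of the arrow.

As drawn, from left to right, this step is a [1,5]-sigmatropic hydrogen shift.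

At which level were the structures found? The saddle point and the minima on both sides were optimised at B3LYP-D3(BJ)/def2-SVP in the gas phase. Every other level here is a single point on those structures. What does each of these levels do to the barrier, how high does the barrier stand at each, and what reaction energy comes with it?

Now the shifts. Unless something else is named, barriers are counted from the reactant at its lowest located minimum and given in electronic energy, in the gas phase, at B3LYP-D3(BJ)/def2-SVP. The first level to try keeps the name of its functional and takes another basis set: with B3LYP-D3(BJ)/def2-SVP as the reference, B3LYP-D3(BJ)/6-31G(d)//B3LYP-D3(BJ)/def2-SVP moves the barrier, counted from the reactant at its lowest located minimum, by no more than 0.8 kcal/mol, in electronic energy in the gas phase: the two values count as about the same. A second functional comes in on that same basis set: with B3LYP-D3(BJ)/def2-SVP as the reference, M06-2X/6-31G(d)//B3LYP-D3(BJ)/def2-SVP gives a barrier, counted from the reactant at its lowest located minimum, that is 2.6 kcal/mol higher, in electronic energy in the gas phase. This second functional then stands on another basis set: with B3LYP-D3(BJ)/def2-SVP as the reference, M06-2X/6-311+G(d,p)//B3LYP-D3(BJ)/def2-SVP gives a barrier, counted from the reactant at its lowest located minimum, that is 3.2 kcal/mol higher, in electronic energy in the gas phase. A third functional closes the series: with B3LYP-D3(BJ)/def2-SVP as the reference, ωB97M-V/def2-TZVP//B3LYP-D3(BJ)/def2-SVP gives a barrier, counted from the reactant at its lowest located minimum, that is 3.9 kcal/mol higher, in electronic energy in the gas phase.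

How high does the barrier stand at each level? The reference level yields a 38.5 kcal/mol barrier at B3LYP-D3(BJ)/def2-SVP in the gas phase, in electronic energy, above the reactant at its lowest located minimum. In the order of the shifts, the series goes on with a 39.3 kcal/mol barrier at B3LYP-D3(BJ)/6-31G(d)//B3LYP-D3(BJ)/def2-SVP in the gas phase, in electronic energy, above the reactant at its lowest located minimum. Then comes a 41.1 kcal/mol barrier at M06-2X/6-31G(d)//B3LYP-D3(BJ)/def2-SVP in the gas phase, in electronic energy, above the reactant at its lowest located minimum. The next single point yields a 41.7 kcal/mol barrier at M06-2X/6-311+G(d,p)//B3LYP-D3(BJ)/def2-SVP in the gas phase, in electronic energy, above the reactant at its lowest located minimum. The series closes with a 42.4 kcal/mol barrier at ωB97M-V/def2-TZVP//B3LYP-D3(BJ)/def2-SVP in the gas phase, in electronic energy, above the reactant at its lowest located minimum.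

What separates the two ends of the step, level by level? The reference level yields a reaction energy of 8.1 kcal/mol at B3LYP-D3(BJ)/def2-SVP in the gas phase, in electronic energy, between the reactant and the product, each at its lowest located minimum. Its first single point stands at a reaction energy of 7.6 kcal/mol at B3LYP-D3(BJ)/6-31G(d)//B3LYP-D3(BJ)/def2-SVP in the gas phase, in electronic energy, between the reactant and the product, each at its lowest located minimum. Then comes a reaction energy of 7.3 kcal/mol at M06-2X/6-31G(d)//B3LYP-D3(BJ)/def2-SVP in the gas phase, in electronic energy, between the reactant and the product, each at its lowest located minimum. The next entry in the series is a reaction energy of 8.3 kcal/mol at M06-2X/6-311+G(d,p)//B3LYP-D3(BJ)/def2-SVP in the gas phase, in electronic energy, between the reactant and the product, each at its lowest located minimum. The series closes with a reaction energy of 8.9 kcal/mol at ωB97M-V/def2-TZVP//B3LYP-D3(BJ)/def2-SVP in the gas phase, in electronic energy, between the reactant and the product, each at its lowest located minimum.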